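The bonds to be made and broken can be read from the labelled reaction `CN1[CH2:6][CH:7]=[C:9](c2cccc(F)c2)[CH2:5]1>>Cn1[cH:6][cH:7][c:9](-c2cccc(F)c2)[cH:5]1.[H][H]`. The step drawn here, read from left to right, is a loss of dihydrogen from a five-membered ring (a 1,4-elimination across the ring). The reactant, `CN1[CH2:6][CH:7]=[C:9](c2cccc(F)c2)[CH2:5]1`, is a dihydropyrrole: a ring of one nitrogen and four carbons with one carbon-carbon double bond, a methyl group on the nitrogen and a meta-fluorophenyl group on one alkene carbon. The product side holds two molecules, the pyrrole `Cn1[cH:6][cH:7][c:9](-c2cccc(F)c2)[cH:5]1` and dihydrogen, `[H][H]`. One new bond forms, H6-H5, between two hydrogens that are bound to different carbons in the reactant. Two bonds break: H6-C6 and C5-H5. C6 and C5 are the ring's two methylene carbons, and each gives up one of its two hydrogens, ending as a ring carbon with one hydrogen. The reactant's double bond lies between C7 and C9. On the product side C7-C9 drops to a single bond, while C6-C7 and C9-C5 each rise to a double bond. The two carbons that give up hydrogen are unlike as drawn: C5 is bonded to C9, which bears the fluorophenyl group, and C6 is bonded to C7, which bears a hydrogen. For both reaction energies the reactant side's energy is taken off the product side's: a difference between the separate, relaxed molecules of the two sides; in this class one molecule becomes two; the level is B3LYP-D3(BJ)/def2-SVP in the gas phase, for geometries and harmonic frequencies too. The correction of this step is -7.7 kcal/mol: its reaction energy is 4.5 kcal/mol in electronic energy and -3.2 kcal/mol with zero-point energy. Every vibration keeps some energy even at absolute zero, its zero-point energy; two molecules made from one have fewer vibrations together than the one had. Over 8,144 computed steps of every class in which one molecule becomes two (up to 24 non-hydrogen atoms), the corrections have their median at -3.8 kcal/mol; -5.0 kcal/mol to -2.4 kcal/mol holds four in five; so a step of no known class is estimated by its electronic reaction energy less 3.8 kcal/mol, with 1.4 kcal/mol as the margin. The 210 steps counted for this class have their median correction at -7.7 kcal/mol, and four in five of the corrections lie between -8.9 kcal/mol and -7.6 kcal/mol; this step's own correction lies inside that range. The class's rule gives a further step's reaction energy with zero-point energy as its electronic reaction energy less 7.7 kcal/mol, give or take 1.2 kcal/mol (how far that range reaches from its median); a margin here is on the correction alone, not on the reaction energy's own accuracy. Worked on this step, the rule by the count of molecules gives 0.7 kcal/mol; computed: -3.2 kcal/mol; 3.9 kcal/mol apart, outside the count's margin of 1.4 kcal/mol. With the class's median, 4.5 kcal/mol less 7.7 kcal/mol, the estimate for this step, -3.2 kcal/mol, meets the computed value to the tenth; the nearer estimate is the class's.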